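The ring in which the bonds change is the thing to find, and it can be read from the labelled reaction `COC/[C:1](C)=[S+:3]/[O-:6].CC(=O)[C:5]#[CH:2]>>COC[C@:1]1(C)[S:3][O:6][CH:2]=[C:5]1C(C)=O`. At the saddle point the reacting atoms C1, S3, O6, C2 and C5 form a ring of five atoms. The step drawn here, read from left to right, is a 1,3-dipolar cycloaddition of a sulfine (a thiocarbonyl oxide) to an alkyne.

What do the structures settle? C1 carries a methyl group and a methoxymethyl group and is doubly bonded to S3, which holds O6. S3 bears a positive formal charge and O6 a negative one. C5 carries the acetyl group, and C2 is the terminal carbon of the triple bond. Two bonds form, C1-C5 and O6-C2. C1-S3 drops to a single bond, and C5-C2 drops to a double bond.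

The structures leave the energies open. How high is the barrier? How much of that number belongs to the level chosen? The geometries come from one source: the saddle point and the minima on both sides were optimised at B3LYP-D3(BJ)/def2-SVP in gas phase, and each other level is a single point on those geometries. What follows is electronic energy at B3LYP-D3(BJ)/def2-SVP in the gas phase wherever nothing else is named, with each barrier counted from the separated molecules.

A sceptic wants the differences before the barriers themselves. For the opening single point, in electronic energy in the gas phase, the change from B3LYP-D3(BJ)/def2-SVP to B3LYP/6-31G(d)//B3LYP-D3(BJ)/def2-SVP raises the barrier, counted from the separated molecules, by 10.0 kcal/mol. Staying with that basis set, in electronic energy in the gas phase, the change from B3LYP-D3(BJ)/def2-SVP to M06-2X/6-31G(d)//B3LYP-D3(BJ)/def2-SVP raises the barrier, counted from the separated molecules, by 3.5 kcal/mol. Then, in the basis set of the geometry's own level, in electronic energy in the gas phase, the change from B3LYP-D3(BJ)/def2-SVP to PBE0-D3(BJ)/def2-SVP//B3LYP-D3(BJ)/def2-SVP moves the barrier, counted from the separated molecules, by 0.9 kcal/mol, which counts as about the same. Still in that basis set, in electronic energy in the gas phase, the change from B3LYP-D3(BJ)/def2-SVP to ωB97X-D/def2-SVP//B3LYP-D3(BJ)/def2-SVP raises the barrier, counted from the separated molecules, by 5.4 kcal/mol. The remaining level has a basis set of its own, and in electronic energy in the gas phase, the change from B3LYP-D3(BJ)/def2-SVP to ωB97M-V/def2-TZVP//B3LYP-D3(BJ)/def2-SVP raises the barrier, counted from the separated molecules, by 13.6 kcal/mol.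

Differences need a starting value, so what are the barriers themselves? The starting value is a barrier of 3.6 kcal/mol in electronic energy above the separated molecules at B3LYP-D3(BJ)/def2-SVP in the gas phase. In the same order of levels, the opening single point brings a barrier of 13.6 kcal/mol in electronic energy above the separated molecules at B3LYP/6-31G(d)//B3LYP-D3(BJ)/def2-SVP in the gas phase. Next stands a barrier of 7.1 kcal/mol in electronic energy above the separated molecules at M06-2X/6-31G(d)//B3LYP-D3(BJ)/def2-SVP in the gas phase. Then comes a barrier of 2.7 kcal/mol in electronic energy above the separated molecules at PBE0-D3(BJ)/def2-SVP//B3LYP-D3(BJ)/def2-SVP in the gas phase. After that the calculation arrives at a barrier of 8.9 kcal/mol in electronic energy above the separated molecules at ωB97X-D/def2-SVP//B3LYP-D3(BJ)/def2-SVP in the gas phase. The remaining single point yields a barrier of 17.2 kcal/mol in electronic energy above the separated molecules at ωB97M-V/def2-TZVP//B3LYP-D3(BJ)/def2-SVP in the gas phase.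

A final quantity is still open: what energy separates the two ends of the step, and how does that number read from level to level? The calculation starts from a -71.5 kcal/mol reaction energy in electronic energy between the separate, relaxed molecules of the two sides at B3LYP-D3(BJ)/def2-SVP in the gas phase. The opening single point brings a -61.9 kcal/mol reaction energy in electronic energy between the separate, relaxed molecules of the two sides at B3LYP/6-31G(d)//B3LYP-D3(BJ)/def2-SVP in the gas phase. Next stands a -75.0 kcal/mol reaction energy in electronic energy between the separate, relaxed molecules of the two sides at M06-2X/6-31G(d)//B3LYP-D3(BJ)/def2-SVP in the gas phase. Then comes a -78.5 kcal/mol reaction energy in electronic energy between the separate, relaxed molecules of the two sides at PBE0-D3(BJ)/def2-SVP//B3LYP-D3(BJ)/def2-SVP in the gas phase. After that stands a -75.1 kcal/mol reaction energy in electronic energy between the separate, relaxed molecules of the two sides at ωB97X-D/def2-SVP//B3LYP-D3(BJ)/def2-SVP in the gas phase. The remaining single point yields a -57.9 kcal/mol reaction energy in electronic energy between the separate, relaxed molecules of the two sides at ωB97M-V/def2-TZVP//B3LYP-D3(BJ)/def2-SVP in the gas phase.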